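`CCO[C:6]1=[C:8](Cl)[CH2:5][N:9]=[N:4][CH2:3]1`

Look first at what hangs on the ring: an ethoxy group on C6 and a chlorine on C8, the two carbons joined by the ring's carbon-carbon double bond. The ring has six atoms. C3 and C5 are methylene carbons, and each is bonded to one nitrogen of the azo unit, C3 to N4 and C5 to N9. Here is the step: `CCO[C:6]1=[C:8](Cl)[CH2:5][N:9]=[N:4][CH2:3]1>>CCO[C:6]([C:8](Cl)=[CH2:5])=[CH2:3].[N:9]#[N:4]`.

The step drawn here, read from left to right, is a retro-Diels-Alder loss of dinitrogen from a 3,6-dihydropyridazine to a diene.

Which bonds must change? C3-N4 and C5-N9 break. C5-C8 and C6-C3 each rise to a double bond, C8-C6 drops to a single bond, and N4-N9 rises to a triple bond.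

What would you predict from the drawing alone? The forecaster reasoned that the two carbon-nitrogen bonds would need only partial loosening at the transition state. It expected the nitrogen-nitrogen bond to be tightening by then. The ethoxy group and the chlorine should help a little, the forecaster argued, by stabilising the growing diene. For the overall energy, the forecaster reasoned that weak carbon-nitrogen single bonds would be traded for a triple bond and a conjugated diene.

Before any energy, you need the convention: barriers are counted from the reactant at its lowest located minimum; unless something else is named they are given in electronic energy, in the gas phase, at ωB97M-V/def2-TZVP//B3LYP-D3(BJ)/def2-SVP.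

So how high is the saddle point? The calculation gives a barrier in electronic energy above the reactant at its lowest located minimum at ωB97M-V/def2-TZVP//B3LYP-D3(BJ)/def2-SVP in the gas phase that comes to 13.8 kcal/mol. The blind forecast of 28.0 kcal/mol for the barrier in electronic energy above the reactant at its lowest located minimum at ωB97M-V/def2-TZVP//B3LYP-D3(BJ)/def2-SVP in the gas phase was 14.2 kcal/mol too high.

Now walk along the kinds of energy. The first stop is a barrier in electronic energy with zero-point energy above the reactant at its lowest located minimum at ωB97M-V/def2-TZVP//B3LYP-D3(BJ)/def2-SVP in the gas phase that comes to 12.1 kcal/mol. The next stop is a barrier in enthalpy above the reactant at its lowest located minimum at ωB97M-V/def2-TZVP//B3LYP-D3(BJ)/def2-SVP in the gas phase that comes to 12.1 kcal/mol.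

What is the free energy of activation? It is the reversible work, at a stated temperature and standard state, of carrying the reactant to the transition state.

For this step the calculation finds a barrier in free energy (harmonic, 1 atm) above the reactant at its lowest located minimum at ωB97M-V/def2-TZVP//B3LYP-D3(BJ)/def2-SVP in the gas phase that comes to 12.6 kcal/mol. Treat the low modes the other way and you reach a barrier in free energy (low modes after Grimme, 1 atm) above the reactant at its lowest located minimum at ωB97M-V/def2-TZVP//B3LYP-D3(BJ)/def2-SVP in the gas phase that comes to 12.4 kcal/mol. Now the standard state, where the harmonic treatment yields a barrier in free energy (harmonic, 1 M) above the reactant at its lowest located minimum at ωB97M-V/def2-TZVP//B3LYP-D3(BJ)/def2-SVP in the gas phase that comes to 12.6 kcal/mol. Its partner for the low modes is a barrier in free energy (low modes after Grimme, 1 M) above the reactant at its lowest located minimum at ωB97M-V/def2-TZVP//B3LYP-D3(BJ)/def2-SVP in the gas phase that comes to 12.4 kcal/mol.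

Where does the step lead? You arrive at a reaction energy in electronic energy between the minima at the two ends of the path at ωB97M-V/def2-TZVP//B3LYP-D3(BJ)/def2-SVP in the gas phase that comes to -40.0 kcal/mol. Its counterpart is a reaction energy in electronic energy between the minima at the two ends of the path at B3LYP-D3(BJ)/def2-SVP in the gas phase that comes to -35.2 kcal/mol. A third count of the same step is a reaction energy in electronic energy between the separate, relaxed molecules of the two sides at ωB97M-V/def2-TZVP//B3LYP-D3(BJ)/def2-SVP in the gas phase that comes to -41.2 kcal/mol. The blind forecast of -45.0 kcal/mol for the reaction energy in electronic energy between the separate, relaxed molecules of the two sides at ωB97M-V/def2-TZVP//B3LYP-D3(BJ)/def2-SVP in the gas phase was 3.8 kcal/mol too low.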